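We start with what the forecaster could see, which is this step as drawn: `C1CC([NH2+:1][BH3-:6])C1.COC[CH:7]=[O:5]>>C1CC([NH:1][BH2:6])C1.COC[CH2:7][OH:5]`. As drawn, from left to right, this step is a transfer of two hydrogens from an amine borane to a carbonyl group. Partner A is `[BH3-:6][NH2+:1]C1CCC1`, which bears N1, H1, H6 and B6, and partner B is `COC[CH:7]=[O:5]`, which bears O5 and C7. Let us read the drawing slowly. Partner A carries a ring of four carbons. N1 stands on that ring and holds H1, and B6 stands on N1 and holds H6. In partner B the carbonyl group is C7 and O5, and a methoxy group sits on the carbon next to C7. H1-O5 and H6-C7 are the two bonds that form. H1-N1 and B6-H6 are the two bonds that break, and C7-O5 drops to a single bond. The forecaster could also see the level and the medium that were asked for. What it could not see was any number of the calculation.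

So we follow its reasoning from the drawing alone. The forecaster pictured H6 going to C7 as a hydride and H1 going to O5 as a proton in one cyclic motion. It reasoned that the two transfers would reinforce each other. Hydride attack should gather negative charge on O5 and make H1 more eager to leave N1. A proton nearing O5 should in turn make the carbonyl group a better electrophile. The forecaster argued that this cyclic arrangement would avoid charge separation. It thought the ring on N1 would slightly weaken the hydridic character at B6. It also thought the methoxymethyl group would make C7 a somewhat better hydride acceptor. The forecaster concluded with a single figure for the barrier from these arguments and from aldehydes being good acceptors. On the geometry, it reasoned that the hydride transfer would lead and the proton transfer would lag. It expected H1 to stay close to N1 and expected the new H1-O5 bond to be far from formed. The forecaster concluded that the transition state would be early because the proton would have moved so little.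

Now we turn to the calculation. The path runs in one stage. Let us take H1 in hand and put the N-H bond on the board. We write down an H1-N1 distance of 1.03 Å at the reactant end of the path, and beside it an H1-N1 distance of 1.14 Å at the transition state. The forecast of 1.12 Å for H1-N1 turned out 0.02 Å too short, which counts as a hit. On the oxygen side of the same hydrogen, the optimised structure has an H1-O5 distance of 1.37 Å. The forecast of 1.55 Å for H1-O5 turned out 0.18 Å too long. The other travelling hydrogen is H6. On the boron side we set a B6-H6 distance of 1.23 Å at the reactant end of the path beside a B6-H6 distance of 1.38 Å at the transition state. On the carbon side comes an H6-C7 distance of 1.38 Å, and the path ends with an H6-C7 distance of 1.11 Å at the product end of the path.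

Next come the energies, with one remark on them in advance: unless something else is named, an energy here is an electronic energy at PBE0-D3(BJ)/def2-TZVP on geometries from B3LYP-D3(BJ)/def2-SVP in the gas phase and a barrier is counted from the separated molecules. What do the orbitals of the two partners offer each other? The gap from the HOMO of partner B to the LUMO of partner A at B3LYP-D3(BJ)/def2-SVP, 7.6 eV, is larger than the gap from the HOMO of partner A to the LUMO of partner B at B3LYP-D3(BJ)/def2-SVP, 6.2 eV. Each partner also pays a price for its new shape, and the electronic distortion energy of partner B at B3LYP-D3(BJ)/def2-SVP in the gas phase, 15.4 kcal/mol, is smaller than that of partner A, 19.7 kcal/mol. Against that price stands an electronic interaction energy of -37.7 kcal/mol between the two distorted partners at the transition state at B3LYP-D3(BJ)/def2-SVP in the gas phase.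

How high is the pass, then? From the bound pair, the calculation has an 8.9 kcal/mol barrier above the complex of the two partners, in electronic energy at PBE0-D3(BJ)/def2-TZVP//B3LYP-D3(BJ)/def2-SVP in the gas phase. Next on the board goes a -1.7 kcal/mol barrier above the separated molecules, in electronic energy at PBE0-D3(BJ)/def2-TZVP//B3LYP-D3(BJ)/def2-SVP in the gas phase. The blind forecast of 24.0 kcal/mol for the barrier in electronic energy above the separated molecules at PBE0-D3(BJ)/def2-TZVP//B3LYP-D3(BJ)/def2-SVP in the gas phase turned out 25.7 kcal/mol too high. The minus sign means that the saddle point lies below the separated molecules, which first bind to a complex 10.6 kcal/mol below them. Across the step as drawn, we note a reaction energy that comes to -26.0 kcal/mol between the separate, relaxed molecules of the two sides, in electronic energy at PBE0-D3(BJ)/def2-TZVP//B3LYP-D3(BJ)/def2-SVP in the gas phase.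

That leaves the bonds themselves, and a word on the quantities we use for them: the charges are IAO charges and the bond orders are of Wiberg's kind, in the IAO basis, at B3LYP-D3(BJ)/def2-SVP. Around H1 we find an H1-N1 bond order of 0.60 at the transition state and an H1-O5 bond order of 0.29. Around H6 we find a B6-H6 bond order of 0.51 and an H6-C7 bond order of 0.43. Two other bonds belong on the board, with a C7-O5 bond order of 1.36 and a B6-N1 bond order of 0.91. On boron itself we note a charge of -0.36 e on B6 at the reactant end of the path and a charge of -0.17 e on B6 at the transition state. H6 carries a charge of -0.05 e on H6 at the reactant end of the path and a charge of 0.04 e on H6 at the transition state.

How far has each bond come from where it started? H1-O5 has covered 29% of the way to its product bond order, and H1-N1 has covered 29% of the way to its product bond order. H6-C7 has covered 46% of the way to its product bond order, and B6-H6 has covered 48% of the way to its product bond order. The four forming and breaking bonds have made 38% of their change in bond order on average. Where on the path does that put the saddle point? The blind forecast that the transition state would be early holds: the saddle point is early.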